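Student: When somebody quotes "the barrier" for the hydrogen shift in `Cl[CH:6]1[CH:1]=[CH:3][CH:4]=[CH:2]1`, which number do they mean?

Tutor: Begin with the bonds. H6-C6 breaks and H6-C2 forms, so the hydrogen moves from the carbon that bears chlorine to its ring neighbour. The double bonds move round the ring in the same step: C6-C1 rises to a double bond, C1-C3 drops to a single bond, C3-C4 rises to a double bond, and C4-C2 drops to a single bond. The product is `Cl[C:6]1=[CH:1][CH:3]=[CH:4][CH2:2]1`, with chlorine now on a double-bonded carbon and C2 carrying two hydrogens. One molecule goes in and one comes out.

That leaves two questions. How high is the saddle point, and how does the answer depend on what kind of energy is quoted and from where the count starts?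

A convention comes before any figure: what follows is electronic energy at ωB97M-V/def2-TZVP on geometries from B3LYP-D3(BJ)/def2-SVP in the gas phase wherever nothing else is named, with each barrier counted from the reactant at its lowest located minimum. For this shift the calculation gives a barrier of 27.6 kcal/mol in electronic energy above the reactant at its lowest located minimum at ωB97M-V/def2-TZVP//B3LYP-D3(BJ)/def2-SVP in the gas phase.

Now walk through the kinds of energy. According to the calculation, going from electronic energy to electronic energy with zero-point energy lowers the barrier by 2.4 kcal/mol. The enthalpy of activation is the difference in heat content between the saddle point and the reactant. Here the calculation finds that going from electronic energy to enthalpy lowers the barrier by 2.6 kcal/mol. With the harmonic free energy the calculation arrives at a barrier of 25.4 kcal/mol in free energy (harmonic, 1 atm) above the reactant at its lowest located minimum at ωB97M-V/def2-TZVP//B3LYP-D3(BJ)/def2-SVP in the gas phase. What does a change of standard state do? The calculation gives a barrier of 25.4 kcal/mol in free energy (harmonic, 1 M) above the reactant at its lowest located minimum at ωB97M-V/def2-TZVP//B3LYP-D3(BJ)/def2-SVP in the gas phase.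

Then the starting point. The path that leads back from the saddle point ends in a minimum of its own. For it the calculation yields a barrier of 27.5 kcal/mol in electronic energy above the minimum at the reactant end of the path at ωB97M-V/def2-TZVP//B3LYP-D3(BJ)/def2-SVP in the gas phase.

One treatment remains, that of the low vibrational modes. With it the calculation gives a barrier of 25.4 kcal/mol in free energy (low modes after Grimme, 1 atm) above the reactant at its lowest located minimum at ωB97M-V/def2-TZVP//B3LYP-D3(BJ)/def2-SVP in the gas phase.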